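Question: for the step `C[O:9][NH:8][C@@H:3](C)[CH2:7]C>>C[O:9][C@@H:3](C)[NH:8][CH2:7]C`, how high is the barrier, how long are the two breaking bonds at the saddle point, and where along the path does that saddle point lie?

On seeing the structures, the forecaster pictured a double migration in which two groups trade places across a small array of atoms. The drawn structures show what has to happen. In the reactant `C[CH2:7][C@H:3](C)[NH:8][O:9]C` the ethyl carbon C7 is attached to C3, and the methoxy oxygen O9 is attached to N8. In the product `C[CH2:7][NH:8][C@H:3](C)[O:9]C` the two have changed partners. C3-C7 breaks and N8-O9 breaks. C7-N8 forms and C3-O9 forms. The four reacting atoms make up a ring of four atoms at the transition state.

The forecaster reasoned that there is no polar leaving group and no conjugating substituent that could steady a separation of charge. It reasoned that the saddle point would therefore have to be reached by stretching a strong carbon-carbon bond and a weaker nitrogen-oxygen bond in one motion. The migrating alkyl carbon was expected to pass through an arrangement that is electronically unfavourable for a saturated carbon. From this the forecaster concluded that the step should be very costly.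

On the position of the saddle point the forecaster argued from two sides. It thought that the new carbon-oxygen and carbon-nitrogen bonds would be worth more than the two bonds given up, and that this should pull the transition state away from the product side. It also thought that the carbon-carbon bond would be the hardest to break and should be stretched a good way while the new bonds were still undeveloped. Weighing the two, the forecaster judged that the transition state would be central. For the lengths, the forecaster expected a strongly stretched carbon-carbon bond. The nitrogen-oxygen bond was thought to be weaker and easier to lengthen, yet the forecaster guessed a shorter distance for it than for the carbon-carbon bond.

Now the geometry. The carbon-carbon bond starts as C3-C7 measuring 1.53 Å at the reactant end of the path, and the optimised saddle point has C3-C7 measuring 2.12 Å at the transition state. The forecast of 2.05 Å for C3-C7 is 0.07 Å shorter than the calculated value and counts as a hit. The nitrogen-oxygen bond begins as N8-O9 measuring 1.43 Å at the reactant end of the path, and at the top of the path the structure shows N8-O9 measuring 2.06 Å at the transition state. For this second distance, the forecast of 1.85 Å for N8-O9 is 0.21 Å shorter than the calculated value.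

The energy comes next, and its convention has to be fixed: the level is M06-2X/def2-TZVP//B3LYP-D3(BJ)/def2-SVP in the gas phase and the energies are given in electronic energy, unless something else is named; a barrier is counted from the minimum at the reactant end of the path. The calculation finds a barrier in electronic energy above the minimum at the reactant end of the path at M06-2X/def2-TZVP//B3LYP-D3(BJ)/def2-SVP in the gas phase that comes to 92.4 kcal/mol. On the height of the climb, the blind forecast of 55.0 kcal/mol for the barrier in electronic energy above the minimum at the reactant end of the path at M06-2X/def2-TZVP//B3LYP-D3(BJ)/def2-SVP in the gas phase lies 37.4 kcal/mol under the calculated value.

What remains is how far the four bonds have come at the saddle point. Here by bond order is meant the Wiberg bond order in the IAO basis, by charge the IAO charge, at B3LYP-D3(BJ)/def2-SVP. For the two breaking bonds, C3-C7 has made 66% of its change in bond order at the transition state, and N8-O9 has made 71% of its change in bond order. For the two forming bonds, C7-N8 has made 33% of its change in bond order, and C3-O9 has made 21% of its change in bond order. On average the four forming and breaking bonds stand at 48% of their change in bond order. As to the place of the saddle point on the path, the blind forecast that the transition state would be central holds: the transition state is central.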